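`COC[CH2:4][NH:3][CH:1]=O`

Look at the ring of four reacting atoms at the saddle point, C1, N3, C4 and H4, and read them off the reaction as drawn: `COC[CH2:4][NH:3][CH:1]=O>>[H]/[N:3]=[CH:4]\COC.O=[CH2:1]`. What do you see in the reactant? You see a chain with a methoxy group at one end and, at the other, N3 carrying the carbonyl carbon C1. Next to N3 stands C4, a methylene carbon that holds H4. Now turn to the product side. The former H4 sits on C1 there, so the C1-H4 bond forms and the C4-H4 bond breaks. The N3-C1 bond breaks in the same step, and C4-N3 rises to a double bond. One molecule goes in and two come out: `[H]/N=C\COC` and `C=O`.

How high is the saddle point of this step, and how much does that number depend on the level you pick? Those questions stay open until the energies come in.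

First, where do the structures come from? The saddle point and the minima on both sides were optimised at B3LYP-D3(BJ)/def2-SVP in the gas phase. Every other level you meet here is a single point on those structures. Throughout, energies are given in electronic energy at B3LYP-D3(BJ)/def2-SVP in the gas phase, unless something else is named, and a barrier is counted from the minimum at the reactant end of the path.

What does the geometry's own level say? The calculation gives a barrier of 88.6 kcal/mol in electronic energy above the minimum at the reactant end of the path at B3LYP-D3(BJ)/def2-SVP in the gas phase. Beside it stands a reaction energy in electronic energy between the minima at the two ends of the path at B3LYP-D3(BJ)/def2-SVP in the gas phase that comes to 40.3 kcal/mol.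

Which level comes next? Keep the basis set and take the dispersion term away. That single point gives a barrier of 88.8 kcal/mol in electronic energy above the minimum at the reactant end of the path at B3LYP/def2-SVP//B3LYP-D3(BJ)/def2-SVP in the gas phase. Its companion for the two ends of the path is a reaction energy in electronic energy between the minima at the two ends of the path at B3LYP/def2-SVP//B3LYP-D3(BJ)/def2-SVP in the gas phase that comes to 39.8 kcal/mol. And what does the dispersion term do to the barrier on its own? At B3LYP-D3(BJ)/def2-SVP, in electronic energy, the D3(BJ) dispersion term moves the barrier, counted from the minimum at the reactant end of the path, by 0.3 kcal/mol, which counts as about the same.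

Now change functional and basis set at once. What do you get at ωB97M-V/def2-TZVP? The single point on the same structures comes to a barrier of 89.9 kcal/mol in electronic energy above the minimum at the reactant end of the path at ωB97M-V/def2-TZVP//B3LYP-D3(BJ)/def2-SVP in the gas phase. Next comes a reaction energy in electronic energy between the minima at the two ends of the path at ωB97M-V/def2-TZVP//B3LYP-D3(BJ)/def2-SVP in the gas phase that comes to 38.1 kcal/mol. And the shift against the geometry's own level? In electronic energy in the gas phase, the change from B3LYP-D3(BJ)/def2-SVP to ωB97M-V/def2-TZVP//B3LYP-D3(BJ)/def2-SVP raises the barrier, counted from the minimum at the reactant end of the path, by 1.3 kcal/mol.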